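In the nitrile sulfide `[CH:3]#[N+:6][S-:8]`, C3 carries one hydrogen and is joined by a triple bond to N6, and N6 is joined to S8. The formal positive charge stands on N6 and the formal negative charge on S8, and these two atoms carry no other group. In the alkyne `C[C:9]#[C:7]C`, C7 and C9 are the two ends of the triple bond, and each carries one methyl group, so the same group sits on both reacting carbons. C3 and S8 are the two ends of the three-atom chain, and these are the atoms that meet the alkyne: in `[CH:3]#[N+:6][S-:8].C[C:9]#[C:7]C>>C[c:9]1[cH:3][n:6][s:8][c:7]1C`, C3 goes to C9 and S8 goes to C7.

The step drawn here, read from left to right, is a 1,3-dipolar cycloaddition of a nitrile sulfide to an alkyne.

The product `C[c:9]1[cH:3][n:6][s:8][c:7]1C` is a five-membered ring holding one nitrogen and one sulfur. Its methyl groups stand on C7 and C9, which are neighbours in the ring, and C3 keeps its hydrogen. Two bonds form, C3-C9 and S8-C7. The two triple bonds, C3-N6 and C9-C7, end up as bonds of the ring. Neither the carbon-hydrogen bond on C3 nor the bonds to the methyl groups form or break.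

This leaves several things open. How high is the barrier on the way to the ring? Where along the path does the transition state lie? Do C3-C9 and S8-C7 change together, or one after the other? How much energy separates the two ends of the path?

Two measures follow each new bond, its length and its order, and bond orders are Wiberg bond orders in the IAO basis. For the energies, what follows is electronic energy at B3LYP-D3(BJ)/def2-SVP in the gas phase wherever nothing else is named, with each barrier counted from the complex of the two partners.

The stretch in which the bonds change is where C3 meets C9 and S8 meets C7, and the place to look at these atoms is the top of the climb. 17% into the stretch of the path in which the bonds change, the electronic energy at B3LYP-D3(BJ)/def2-SVP in the gas phase stands at 14.2 kcal/mol above the complex of the two partners; C3-C9 is 2.22 Å long (bond order 0.26), S8-C7 is 2.96 Å long (0.19). The calculation gives a barrier in electronic energy above the complex of the two partners at B3LYP-D3(BJ)/def2-SVP in the gas phase that comes to 14.2 kcal/mol. Beside it stands a barrier in electronic energy above the complex of the two partners at ωB97M-V/def2-TZVP//B3LYP-D3(BJ)/def2-SVP in the gas phase that comes to 17.8 kcal/mol.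

Where does this place the transition state? The transition state lies at 17% of the stretch of the path in which the bonds change. Judged by how far the bond changes have come, the transition state is early.

And how do the two new bonds stand relative to each other at that point? At the transition state, C3-C9 and S8-C7 are about equally far along.

At what place in the stretch does each new bond reach the middle of its change? C3-C9 is half changed at 34% of the stretch of the path in which the bonds change. S8-C7 is half changed at 44% of that stretch.

Past these places, the atoms to watch are again the pairs C3 and C9, S8 and C7, now on the far side of the barrier, with the energy read beside their distances. 76% into the stretch of the path in which the bonds change, the electronic energy at B3LYP-D3(BJ)/def2-SVP in the gas phase stands at 43.5 kcal/mol below the complex of the two partners; C3-C9 is 1.47 Å long (bond order 1.10), S8-C7 is 2.21 Å long (0.91). At 76% of that stretch the path is not yet at its end: the energy there lies 32.0 kcal/mol above the minimum at the product end of the path. The calculation gives a reaction energy of -75.5 kcal/mol in electronic energy between the minima at the two ends of the path at B3LYP-D3(BJ)/def2-SVP in the gas phase.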